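`C[Si](C)(C)/[CH:8]=[CH:6]/[CH2:7][B:5](Cl)Cl>>C[Si](C)(C)[C@H:8]([CH:6]=[CH2:7])[B:5](Cl)Cl`

`COc1cccc(/[CH:8]=[CH:6]/[CH2:7][B:5](Cl)Cl)c1>>COc1cccc([C@@H:8]([CH:6]=[CH2:7])[B:5](Cl)Cl)c1`

The two reactions shown share their class: either one, taken from left to right as drawn, is a 1,3-borotropic shift of an allylboron compound.

One group separates the two drawings: on C8, the trimethylsilyl member has a trimethylsilyl group, attached through silicon, and the 3-methoxyphenyl member has a 3-methoxyphenyl group, attached through a ring carbon. The left-hand side of each reaction is a three-carbon chain with a double bond between C8 and C6. Its other end, C7, is a methylene carbon carrying B5, the boron with its two chlorines. The right-hand side of each reaction has the boron at the opposite end of the chain. There, C8 carries B5, the changed group and one hydrogen, and C6 and C7 make up a vinyl group with C7 as its methylene end. C8 is a stereocentre on this side. The bond changes are the same for both members: B5-C8 forms and B5-C7 breaks, while C7-C6 rises to a double bond and C6-C8 drops to a single bond. The changed group stands directly on C8, one of the atoms whose bonds change, on both sides of the reaction. On the left-hand side, C8 is an alkene carbon; on the right-hand side, it is the carbon bonded to boron.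

Either member's reaction energy is a difference between the reactant and the product, each at its lowest located minimum: right-hand side less left-hand side; the level B3LYP-D3(BJ)/def2-SVP and electronic energy are common to the four reaction energies; reactants and products keep their gas-phase structures, and the solvent model is applied to these in a single-point calculation; reaction energies are ranked with their signs, the more negative being the lower, and not ranked at 1.0 kcal/mol or less apart.

The trimethylsilyl member's reaction energy in the gas phase amounts to -5.6 kcal/mol, the 3-methoxyphenyl member's to 5.8 kcal/mol: a difference of 11.4 kcal/mol, and the trimethylsilyl member lies lower.

Taken in a conductor-like polarizable continuum model of toluene, the reaction energy is -5.8 kcal/mol in the trimethylsilyl member's case and 5.9 kcal/mol in the 3-methoxyphenyl member's; the two differ by 11.7 kcal/mol, with the trimethylsilyl member the lower.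

On paper, the 3-methoxyphenyl member's reaction forwards and the trimethylsilyl member's backwards add up to an exchange, whose energy is the 3-methoxyphenyl member's reaction energy less the trimethylsilyl member's.

From the gas phase to the conductor-like model of toluene, -0.2 kcal/mol is the shift of the trimethylsilyl member's reaction energy and +0.1 kcal/mol that of the 3-methoxyphenyl member's; with its sign, the difference is +11.4 kcal/mol before and +11.7 kcal/mol after the change, 0.3 kcal/mol apart.

For 88 pairs from 89 reactions of the class, this change of medium shifts a reaction energy by 0.2 kcal/mol and the difference within a pair by 0.2 kcal/mol, median sizes; in eight pairs out of ten the difference changes by at most 0.4 kcal/mol; ranking is possible in the gas phase for 69 pairs: in the conductor-like model of toluene the ranking comes out the same in 69, opposite in none, too close to call in none; this pair was itself counted.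

In the case of one more pair from this class, take the difference in the conductor-like model of toluene to be its value in the gas phase: within 0.4 kcal/mol of that value eight times out of ten; of the 69 ranked pairs the ranking survives in 69; for a single reaction energy the median shift, 0.2 kcal/mol, is not above the 0.2 kcal/mol by which a difference changes; whether the continuum model is right in itself, these counts do not say.

Carried over unchanged, this pair's difference would be off by 0.3 kcal/mol, within the 0.4 kcal/mol allowed; and the trimethylsilyl member keeps the lower reaction energy from the gas phase to the conductor-like model of toluene.

How often such an estimate holds was counted on some computed cases of the class; for further cases it may hold less often.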